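`CC(=O)/[CH:8]=[N+:3](/C)[O-:5].CC(=O)[C:7](C)=[CH2:9]`

An acetyl group sits on C8 of the nitrone `CC(=O)/[CH:8]=[N+:3](/C)[O-:5]`, and one hydrogen completes that carbon. Its neighbour N3 carries a methyl group and O5, and the drawing puts a formal plus charge on N3 and a formal minus charge on O5. The partner `CC(=O)[C:7](C)=[CH2:9]` has a double bond between C7 and C9. C9 is a plain methylene end with two hydrogens and no group on it, whereas C7 carries a methyl group and a second acetyl group. Each partner brings an acetyl group on a carbon that takes part in a new bond.

As drawn, from left to right, this step is a 1,3-dipolar cycloaddition of a nitrone to an alkene.

As drawn, two bonds form: C8-C9 and O5-C7. C8-N3 drops to a single bond, and C9-C7 drops to a single bond. What comes out is `CC(=O)[C@@H:8]1[N:3](C)[O:5][C@:7](C)(C(C)=O)[CH2:9]1`, with a five-membered ring that runs through C8, N3, O5, C7 and C9. N3 and O5 stay joined in that ring, the formal charges are gone from the drawing, and neither acetyl carbonyl takes part in the new bonds. C8 keeps its acetyl group and now carries C9; C7 keeps its methyl and acetyl groups and now carries O5. Both C7 and C8 are stereocentres in the drawn ring.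

The path followed here is the exo one. The setting, unless another is named: electronic energy, B3LYP-D3(BJ)/def2-SVP, the gas phase, with a barrier measured from the complex of the two partners. The charges are IAO charges and the bond orders are of Wiberg's kind, in the IAO basis.

The atoms to watch along the way are the pair C8 and C9 and the pair O5 and C7. Once 25% of the stretch of the path in which the bonds change lies behind, the electronic energy at B3LYP-D3(BJ)/def2-SVP in the gas phase has come to 11.0 kcal/mol above the complex of the two partners; C8-C9 measures 2.36 Å (bond order 0.18), O5-C7 measures 2.43 Å (0.12).

Where on the path does the transition state lie? The transition state is reached at 45% of the stretch of the path in which the bonds change. How high does it stand? The climb to it comes out as a 14.9 kcal/mol barrier in electronic energy above the complex of the two partners at B3LYP-D3(BJ)/def2-SVP in the gas phase. Beside it stands an 18.2 kcal/mol barrier in electronic energy above the complex of the two partners at ωB97M-V/def2-TZVP//B3LYP-D3(BJ)/def2-SVP in the gas phase.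

How far have the two forming bonds come at that point? The two forming bonds have made 39% of their change in bond order at the transition state, on average: by that measure (under 40% early, over 60% late) it is early; where it lies on the way, in per cent of the stretch, is another measure. Along the path the bonds change in one stage.

Back to the same two pairs, C8 with C9 and O5 with C7. Once 51% of the stretch of the path in which the bonds change lies behind, the electronic energy at B3LYP-D3(BJ)/def2-SVP in the gas phase has come to 14.3 kcal/mol above the complex of the two partners; C8-C9 measures 1.96 Å (bond order 0.57), O5-C7 measures 2.19 Å (0.34). From the point at 51% of that stretch the energy has 32.2 kcal/mol yet to fall to the minimum at the product end of the path. The calculation gives a -17.9 kcal/mol reaction energy in electronic energy between the minima at the two ends of the path at B3LYP-D3(BJ)/def2-SVP in the gas phase.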